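Which end of the diene takes the sulfur when `[CH2:3]=[CH:2]/[CH:7]=[CH:9]/C#N` meets the thioketone `CC1(C)CC(C)(C)[C:5]1=[S:1]`?

The four diene carbons run C3, C2, C7, C9. C3 is a bare methylene end, and C9 carries the cyano group and one hydrogen. The partner offers a single carbon-sulfur double bond, C5-S1. Its carbon C5 is a member of a four-membered ring, and both ring neighbours of C5 hold two methyl groups each. Two pairings of these atoms are possible, and the same six atoms take part in both.

With sulfur on C9, the reaction is `N#C/[CH:9]=[CH:7]/[CH:2]=[CH2:3].CC1(C)CC(C)(C)[C:5]1=[S:1]>>CC1(C)CC(C)(C)[C:5]12[CH2:3][CH:2]=[CH:7][C@@H:9](C#N)[S:1]2`, and C3-C5 and C9-S1 form. With sulfur on C3, the reaction is `N#C/[CH:9]=[CH:7]/[CH:2]=[CH2:3].CC1(C)CC(C)(C)[C:5]1=[S:1]>>CC1(C)CC(C)(C)[C:5]12[C@H:9](C#N)[CH:7]=[CH:2][CH2:3][S:1]2`, and C9-C5 and C3-S1 form. Each product holds a six-membered ring with one sulfur atom in it, and that ring shares a single carbon with the four-membered ring of the partner. In either product C5 holds three carbons and one sulfur. On both paths C2-C7 rises to a double bond, C5-S1 drops to a single bond, and C3-C2 and C7-C9 drop to single bonds. The difference lies in the neighbours of C9: sulfur in one product, C5 in the other.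

Throughout, bond orders are Wiberg bond orders in the IAO basis, at B3LYP-D3(BJ)/def2-SVP. Three questions are open. How long are the forming bonds at each transition state, and how far has each come? What barrier does each path show? What sets the two transition states apart?

Begin with sulfur on C9, where C5 meets the methylene end C3 and S1 meets the carbon with the cyano group. The optimised saddle point has lengths of 2.21 Å for C3-C5 and 2.56 Å for C9-S1 at the transition state of the sulfur at more substituted end path. In terms of bond order, C3-C5 has covered 39% of the way to its product bond order, and C9-S1 has covered 31% of the way to its product bond order.

Then comes sulfur on C3, where the pairing is swapped: C5 meets C9, and S1 meets the methylene end. Here the calculation finds lengths of 2.73 Å for C9-C5 and 2.13 Å for C3-S1 at the transition state of the sulfur at less substituted end path. For the bond orders on this path, C9-C5 has covered 23% of the way to its product bond order, and C3-S1 has covered 61% of the way to its product bond order.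

These figures describe geometry and bonding alone, and the question of the barriers is still open. Energies are given in electronic energy at ωB97M-V/def2-TZVP//B3LYP-D3(BJ)/def2-SVP in the gas phase and a barrier is counted from the separated molecules, unless something else is named. Set side by side, going from the sulfur at less substituted end path to the sulfur at more substituted end path raises the barrier in electronic energy above the separated molecules at ωB97M-V/def2-TZVP//B3LYP-D3(BJ)/def2-SVP in the gas phase by 1.9 kcal/mol, from 19.8 kcal/mol to 21.7 kcal/mol. On these barriers, the sulfur at less substituted end path is favoured over the sulfur at more substituted end path, of the paths computed.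

What, then, distinguishes the two saddle points? One question concerns where each stands along its own path. Here the transition state of the sulfur at more substituted end path is early, and the transition state of the sulfur at less substituted end path is central. Another concerns the balance between the two new bonds on the path with sulfur on C3. For that path, at the transition state of the sulfur at less substituted end path, C9-C5 is less advanced than C3-S1.

The two products also differ from each other, as the drawn rings show, with the cyano-bearing carbon placed next to sulfur in one and next to the four-membered ring in the other. How do they compare in energy? In the computed values, the reaction energy in electronic energy between the separate, relaxed molecules of the two sides at ωB97M-V/def2-TZVP//B3LYP-D3(BJ)/def2-SVP in the gas phase on the sulfur at more substituted end path, -29.2 kcal/mol, is higher than that on the sulfur at less substituted end path, -32.0 kcal/mol.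

The geometry calculation itself supplies one further comparison of the same two saddle points, in which the barrier in electronic energy above the separated molecules at B3LYP-D3(BJ)/def2-SVP in the gas phase on the sulfur at less substituted end path, 12.8 kcal/mol, is lower than that on the sulfur at more substituted end path, 15.3 kcal/mol.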